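`C=[C:7]([C:9](=O)O)[C:8](=O)[NH2:5]`

Look at C7: it carries a carboxylic acid group through C9, a primary amide group through C8 with N5 as its nitrogen, and a methylene end through a double bond. That is an acrylic acid bearing an amide group on its alpha carbon, and here is the step as drawn: `C=[C:7]([C:9](=O)O)[C:8](=O)[NH2:5]>>O=[C:9](O)[NH2:5].C=[C:7]=[C:8]=O`. A carbon-nitrogen bond forms, a carbon-carbon bond breaks, a carbon-nitrogen bond breaks and a carbon-carbon single bond becomes a double bond: this pattern the step shares with the other members of its class, steps that start from one molecule, all from two public data sets, all recomputed alike. The sorting looks at the changing bonds and at which of them share an atom, at nothing beyond in the molecule; the members hold up to 10 non-hydrogen atoms. Which bonds change? Nitrogen N5 starts on C8 and ends on C9: C8-N5 breaks and C9-N5 forms. C9-C7 breaks as well, which parts the acid carbon from the chain, and C8-C7 rises to a double bond. How are these atoms arranged at the saddle point? There the reacting atoms C7, C8, N5 and C9 form a ring of four atoms. What is new on the product side? You get two molecules from one. The first is carbamic acid, where C9 now bears N5 next to its two oxygens. The second is a cumulated chain, running from the methylene carbon to C7 to C8 to oxygen, with a double bond at every link. Counted from the minimum at the reactant end of the path: electronic energies, gas phase, geometries from B3LYP-D3(BJ)/def2-SVP throughout. This step's barrier is 81.3 kcal/mol at B3LYP-D3(BJ)/def2-SVP and 80.2 kcal/mol at ωB97M-V/def2-TZVP: it moves by -1.1 kcal/mol. Of its class 419 steps are computed alike: for them that move has a median of +3.8 kcal/mol, and eight of ten lie between +0.7 kcal/mol and +7.7 kcal/mol: this step lies under the lower end of that span. The class moves by +3.8 kcal/mol in the median, by less than its allowance; on a single step the median may help or not; the barrier at ωB97M-V/def2-TZVP of a next step computed alike is estimated by its barrier at B3LYP-D3(BJ)/def2-SVP with the class's median added, give or take 3.9 kcal/mol: in the class itself that held for eight of ten or more of the steps. If nothing is added, this step's barrier at B3LYP-D3(BJ)/def2-SVP is 1.1 kcal/mol off the one at ωB97M-V/def2-TZVP; once the median is added the distance is 4.9 kcal/mol (the sum: 85.1 kcal/mol): outside the allowance; on this step the median added makes the miss larger, not smaller. This step is one of the 419 steps counted.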